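In `[OH:9][CH3:1].[H]/[N:5]=[CH:3]/C#N>>[O:9]=[CH2:1].N#C[CH2:3][NH2:5]`, the reacting carbon C3 of the imine bears a cyano group and one hydrogen beside its double bond to N5, and N5 bears one hydrogen of its own, while in the partner, methanol, the reacting carbon C1 bears three hydrogens, H1 among them, and a hydroxyl group whose hydrogen is H9. A carbon-hydrogen bond forms, a hydrogen-nitrogen bond forms, a carbon-hydrogen bond breaks, a hydrogen-oxygen bond breaks, a carbon-oxygen single bond becomes a double bond and a carbon-nitrogen double bond becomes a single bond: this step and the other members of its class, steps that start from two molecules, taken from a public data set and computed anew, share this pattern of bonds. Of a structure only the changing bonds, and which of them have an atom in common, decide on membership; 8 non-hydrogen atoms is the largest member's size.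

Methanol is the molecule that gives up hydrogen here and the imine is the one that receives it: H1 comes from the carbon of methanol and H9 from its oxygen. At the carbon end of methanol, C1-H1 breaks, and H1-C3 forms at the imine carbon that carries the cyano group. At the oxygen end, O9-H9 breaks, and H9-N5 forms at the imine nitrogen. C1-O9 rises to a double bond and C3-N5 drops to a single bond. At the saddle point the reacting atoms C1, H1, C3, N5, H9 and O9 make up a ring of six atoms. The products are formaldehyde, with its new double bond between C1 and O9, and aminoacetonitrile, in which C3 now bears two hydrogens beside the cyano group and N5 bears two hydrogens as an amino group.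

The geometries come from B3LYP-D3(BJ)/def2-SVP; the barriers, electronic energies in the gas phase, count from the separated molecules. Between B3LYP/def2-SVP and B3LYP-D3(BJ)/def2-SVP this step's barrier moves by -4.0 kcal/mol: from 23.6 kcal/mol to 19.6 kcal/mol. Its class, 31 steps computed alike, has a median of -4.7 kcal/mol for that change, with eight of ten from -5.7 kcal/mol to -3.8 kcal/mol: this step lies inside that span. For a next step of this class computed alike, add the class's median to its barrier at B3LYP/def2-SVP and allow 1.0 kcal/mol either way for the barrier at B3LYP-D3(BJ)/def2-SVP: of the steps counted, eight of ten or more bear that out. Left as it stands, this step's 23.6 kcal/mol at B3LYP/def2-SVP lies 4.0 kcal/mol from its barrier at B3LYP-D3(BJ)/def2-SVP; adding the median gives 18.9 kcal/mol and leaves 0.7 kcal/mol: within the allowance. This step is itself among the 31 steps counted. B3LYP-D3(BJ)/def2-SVP puts this step's barrier too low: on the same geometries ωB97M-V/def2-TZVP gives 30.6 kcal/mol.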